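Question: which bonds have to be made and broken between the labelled atoms of `CC(=O)O/[CH:7]=[CH:9]/[CH:1]=[CH2:4].c1ccc([CH:8]=[S:6])cc1>>CC(=O)O[C@@H:7]1[CH:9]=[CH:1][CH2:4][C@H:8](c2ccccc2)[S:6]1`, and what stands at those atoms on each side?

As drawn, from left to right, this step is a hetero-Diels-Alder reaction of a diene with a thiocarbonyl compound.

C4-C8 and C7-S6 are the two new bonds, and each joins an end of the diene to one end of the carbon-sulfur double bond. No pair of bonded atoms comes apart; what is gone on the product side is three double bonds. C9-C7 drops to a single bond, C4-C1 drops to a single bond, and C8-S6 drops to a single bond. C1-C9, a single bond between the inner carbons of the diene, rises to a double bond.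

On the left stand two molecules. The diene is an open chain of four carbons, C7, C9, C1 and C4, and it is an enol ester: C7 carries one hydrogen and the oxygen of an acetate group, and C4 is a methylene end. Its partner is thiobenzaldehyde, in which C8 carries one hydrogen and a phenyl ring, and S6 is bonded to C8 alone.

On the right stands one molecule, a dihydrothiopyran: a six-membered ring of five carbons and one sulfur. In it S6 links C7 and C8. C7 bears sulfur, the acetate oxygen and one hydrogen; C8 bears sulfur, the phenyl ring and one hydrogen; C4 is a methylene group between C1 and C8. C7 and C8 are the two stereocentres of the product, and the drawing gives each a defined configuration.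

All energies are electronic energies in the gas phase; both levels are run on one set of geometries, from B3LYP-D3(BJ)/def2-SVP; each reaction energy is taken between the separate, relaxed molecules of the two sides. This step's reaction energy is -33.5 kcal/mol at B3LYP-D3(BJ)/def2-SVP and -28.1 kcal/mol at B3LYP-D3(BJ)/def2-TZVP: a shift of +5.4 kcal/mol. For this class (160 counted steps), shifts run from +4.4 kcal/mol to +6.3 kcal/mol in eight cases of ten, with a median of +5.4 kcal/mol; this step, one of those counted, lies inside that span. With a further step of this class in hand, its reaction energy at B3LYP-D3(BJ)/def2-SVP plus 5.4 kcal/mol stands for the one at B3LYP-D3(BJ)/def2-TZVP, usually to within 1.0 kcal/mol, that span's farthest reach from its median; it is the shift's spread that the margin measures: how near either level comes to the true value is another matter. On this step -33.5 kcal/mol plus 5.4 kcal/mol gives -28.1 kcal/mol, which is the value computed at B3LYP-D3(BJ)/def2-TZVP to the tenth; the rule aside, 5.4 kcal/mol separates the value at B3LYP-D3(BJ)/def2-SVP from the value at B3LYP-D3(BJ)/def2-TZVP.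

How often such an estimate holds was counted on some computed cases of the class; for further cases it may hold less often.

On the same geometries the more reliable ωB97M-V/def2-TZVP gives this step a reaction energy of -37.5 kcal/mol.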